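Which groups sit at the reacting atoms? In `CC(=O)[N-:7][N+:4](C)=[CH2:3]`, an acetyl group sits on N7, which carries the formal negative charge. N7 is bonded to N4, which bears a methyl group and the formal positive charge, and N4 is double-bonded to the methylene end C3. In `COB(OC)[C:1]#[CH:6]`, a dimethoxyboryl group sits on C1 of the carbon-carbon triple bond, and C6 at the other end bears a hydrogen.

What is the reaction as drawn? It is `CC(=O)[N-:7][N+:4](C)=[CH2:3].COB(OC)[C:1]#[CH:6]>>COB(OC)[C:1]1=[CH:6][N:7](C(C)=O)[N:4](C)[CH2:3]1`. As drawn, from left to right, this step is a 1,3-dipolar cycloaddition of an azomethine imine to an alkyne.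

Which bonds change, and between which atoms? C3 bonds to C1, and N7 bonds to C6; these are the two new bonds. C3-N4 drops to a single bond. C1-C6, drawn triple in the alkyne, is drawn double in the product.

What is new in the product? A neutral ring of five atoms has closed. C1 now bears C3 beside its boron group, C6 now bears N7 beside its hydrogen, and the formal charges on N4 and N7 are gone.

Electronic energies in the gas phase, barriers from the separated molecules; both levels on geometries from B3LYP-D3(BJ)/def2-SVP.

This step's barrier is 12.4 kcal/mol at B3LYP/def2-SVP and 4.0 kcal/mol at B3LYP-D3(BJ)/def2-SVP: it moves by -8.4 kcal/mol. In its class, 54 steps computed alike, the same change comes to -7.6 kcal/mol in the median and to between -9.3 kcal/mol and -6.8 kcal/mol in eight of ten: this step lies inside that span. In eight of ten or more of these steps the class's median, added to the barrier at B3LYP/def2-SVP, gave the barrier at B3LYP-D3(BJ)/def2-SVP to within 1.7 kcal/mol: on a next step of the class computed alike allow for that much. Taken as it is, this step's barrier at B3LYP/def2-SVP misses the one at B3LYP-D3(BJ)/def2-SVP by 8.4 kcal/mol; adding the median gives 4.8 kcal/mol and leaves 0.8 kcal/mol: within the allowance. None of the 54 steps counted is this step.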